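`Cl[C:6]1=[CH:7]C[CH:2]=[CH:5]1.N#C[C:1]#[CH:4]`

Six atoms make up the ring in which the bonds change: C7, C6, C5 and C2 from the diene, C4 and C1 from the alkyne `[CH:4]#[C:1]C#N`, which carries the cyano group on C1. The chloro member starts from the diene `Cl[C:6]1=[CH:7]C[CH:2]=[CH:5]1`, the methyl member from the diene `C[C:6]1=[CH:7]C[CH:2]=[CH:5]1`, and the alkyne is the same in both. Two bonds form across that ring, C7-C1 and C2-C4. The methylene carbon between C7 and C2 ends up as the one-carbon bridge of the product, drawn for the chloro member as `N#C[C:1]1=[CH:4][C@@H:2]2[CH:5]=[C:6](Cl)[C@H:7]1C2`. Inside the ring, C7-C6 drops to a single bond, C5-C2 drops to a single bond, C6-C5 rises to a double bond, and C1-C4 goes from triple to double.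

One thing changes between the two reactions: the group on C6, chlorine in one member and a methyl group in the other. C6 belongs to the reacting ring, yet it takes on no new bond itself. It stands directly beside C7, one end of the new bond C7-C1. C5 stands between C6 and C2, the carbon that takes up C2-C4.

Anyone planning this reaction has three questions. Does the swap shift the barrier at all? Does C7-C1, the new bond beside the group, sit at a different distance? And what happens at C2-C4, at the other end of the diene?

Start with the barrier, the number I look at when choosing a substrate. What follows is electronic energy at ωB97M-V/def2-TZVP on geometries from B3LYP-D3(BJ)/def2-SVP in the gas phase wherever nothing else is named, with each barrier counted from the separated molecules. For this pair, from the methyl member to the chloro member the barrier in electronic energy above the separated molecules at ωB97M-V/def2-TZVP//B3LYP-D3(BJ)/def2-SVP in the gas phase goes up by 1.1 kcal/mol, from 15.7 kcal/mol to 16.8 kcal/mol.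

Now the two transition states, taken bond by bond. By bond order is meant the Wiberg bond order in the IAO basis, at B3LYP-D3(BJ)/def2-SVP. C7-C1 is the bond beside the changed group. In the calculation, C7-C1 at the transition state of the chloro member, 2.43 Å, is shorter than that bond at the transition state of the methyl member, 2.47 Å. Within the chloro member, C7-C1 at the transition state of the chloro member, 2.43 Å, is longer than C2-C4, 2.11 Å. Turning to the methyl member, C7-C1 at the transition state of the methyl member, 2.47 Å, is longer than C2-C4, 2.09 Å, and at the transition state of the methyl member, C7-C1 is less advanced than C2-C4.

Then C2-C4, at the other end of the diene, and the progress of each new bond. The two members are about the same in the C2-C4 distance, the share of its change in bond order that C7-C1 has made and the share of its change in bond order that C2-C4 has made, all at the transition state. Seen along the path as a whole, the transition state is early in both members.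

Both products hold the same bridged skeleton, and the energy of the finished step comes next. The reaction energy in electronic energy between the separate, relaxed molecules of the two sides at ωB97M-V/def2-TZVP//B3LYP-D3(BJ)/def2-SVP in the gas phase for the methyl member, -41.4 kcal/mol, is lower than that for the chloro member, -39.6 kcal/mol.

A second pair of barrier numbers closes the comparison. The barrier in electronic energy above the separated molecules at B3LYP-D3(BJ)/def2-SVP in the gas phase for the methyl member, 10.1 kcal/mol, is lower than that for the chloro member, 11.3 kcal/mol.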